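Start with the groups that sit on the reacting atoms in the reaction as drawn, `[BH3-:7][NH3+:1].COc1ccccc1[C:4](C(F)(F)F)=[O:3]>>[BH2:7][NH2:1].COc1ccccc1[C@@H:4](C(F)(F)F)[OH:3]`. The step drawn here, read from left to right, is a transfer of two hydrogens from an amine borane to a carbonyl group. What do you have on the left? One partner is `[BH3-:7][NH3+:1]`: B7 carries three hydrogens and a formal minus charge, N1 carries three hydrogens and a formal plus charge, and B7 and N1 are bonded to each other. Of those six hydrogens, you follow two: H7 on B7 and H1 on N1. The other partner is the ketone `COc1ccccc1[C:4](=[O:3])C(F)(F)F`. Its carbonyl carbon C4 is double-bonded to O3 and also carries a trifluoromethyl group and a benzene ring. A methoxy group stands on the ring carbon next to the one joined to C4.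

Which bonds change? Two bonds break, H1-N1 and B7-H7. Two bonds form, H7-C4 and H1-O3. H7 thus passes from boron to carbon, and H1 passes from nitrogen to oxygen. C4-O3 drops to a single bond. The trifluoromethyl group, the benzene ring and the methoxy group appear the same on both sides of the arrow.

What is new on the right? In `[BH2:7][NH2:1]`, B7 and N1 each carry two hydrogens, and both atoms are drawn neutral. In `COc1ccccc1[C@H:4]([OH:3])C(F)(F)F`, O3 bears the former H1 as a hydroxyl group, and C4 bears the former H7. C4 now carries four different groups, and the structure is drawn with one configuration at that carbon.

On geometries from B3LYP-D3(BJ)/def2-SVP throughout: electronic energies in the gas phase, with barriers from the complex of the two partners. Counted from the separated molecules this step's barrier at B3LYP/def2-SVP is 1.6 kcal/mol: the two first bind to a complex 6.2 kcal/mol below them, and it is from that complex that the climb to the saddle point starts; so the barriers here count from it. Keep basis-set superposition in mind: with a double-zeta basis, partners that sit close use each other's basis functions, so the complex and the saddle point both come out a few kcal/mol too low relative to the separated molecules. At B3LYP/def2-SVP this step's barrier is 7.8 kcal/mol, at B3LYP-D3(BJ)/def2-SVP 6.1 kcal/mol: a move by -1.7 kcal/mol. The 155 steps of its class computed alike show -1.3 kcal/mol in the median for that change, eight of ten between -2.3 kcal/mol and -0.7 kcal/mol: this step lies inside that span. In eight of ten or more of these steps the class's median, added to the barrier at B3LYP/def2-SVP, gave the barrier at B3LYP-D3(BJ)/def2-SVP to within 1.0 kcal/mol: on a next step of the class computed alike allow for that much. For this step the sum is 6.5 kcal/mol and the barrier at B3LYP-D3(BJ)/def2-SVP 6.1 kcal/mol: 0.4 kcal/mol apart, within the allowance; without the median added the miss is 1.7 kcal/mol; this step is itself among the 155 steps counted.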